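What could the forecaster see? Only the drawn structures, the list of bonds that change, and the questions. No number of any kind. I put myself in the same seat.

The reactant is `[H]/N=[C:6](/C)[C@H:5](C)[CH2:1][OH:9]`. I read it atom by atom. C6 is the imine carbon and carries a methyl group. C5 sits next to it, with a methyl group of its own. C1 is the methylene carbon, and it bears the hydroxyl oxygen O9. The products are `C[CH:5]=[CH2:1]` and `[H]/N=[C:6](/C)[OH:9]`. I compare the two sides. C6-O9 forms. C5-C6 breaks. C1-O9 breaks. C5-C1 rises to a double bond. Four atoms take part, and they close a ring of four at the transition state.

Now the forecaster's reasoning. The forecaster reasoned that a ring of four atoms gives poor orbital alignment. It reasoned that the imine carbon could accept the incoming oxygen and that this would help only partly. The two methyl groups were thought to be spectators. The forecaster therefore expected a barrier above that of a six-centre retro-ene step. On the lengths, the forecaster argued that the old bond of the oxygen is a strong one and that the new one is made to a trigonal carbon. Cleavage should then be advanced while formation is still incomplete. It expected both bonds of the oxygen to be stretched, the breaking one slightly the longer. The transition state should be central.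

I commit to that retelling and turn to the calculation.

The RGD1 data set reports no path followed from this saddle point at a DFT level; it assigned the saddle point to this reaction with a trained classifier. The saddle point and the energies are the set's: electronic energies at B3LYP-D3/TZVP in the gas phase, each side as the set optimised it, each molecule on its own. Ours, at B3LYP-D3(BJ)/def2-SVP on the set's geometries, are the bond orders (Wiberg, IAO basis) and the IAO charges.

I take the geometry of the ring. The saddle point shows 1.68 Å for C6-O9 and 1.92 Å for C5-C6 and 1.94 Å for C1-O9 at the transition state. Next I ask how strong these contacts are. The calculation gives a bond order of 0.59 for C6-O9 and a bond order of 0.41 for C1-O9. The carbon-carbon bond of the ring that turns into the alkene has a bond order of 1.31 for C5-C1. On the two bonds of the oxygen: C1-O9 and C6-O9 are about equally far along at the transition state. On the ring as a whole: the three forming and breaking bonds have made 54% of their change in bond order on average at the transition state.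

Now the energies. The calculation gives a 74.5 kcal/mol barrier above the reactant. Between the two sides it gives a 5.0 kcal/mol reaction energy. For the back reaction it gives a reverse barrier of 69.5 kcal/mol above the separate products.

I go item by item. On the barrier: the blind forecast of 55.0 kcal/mol for the barrier was 19.5 kcal/mol too low. On the new bond of the oxygen: the blind forecast of 1.90 Å for C6-O9 at the transition state was 0.22 Å too long. On the old bond of the oxygen: the forecast of 2.00 Å for C1-O9 was 0.06 Å too long, which counts as a hit. On the place of the transition state: the blind forecast that the transition state would be central holds: the transition state is central.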